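In `C[C:4]#[N+:7][CH2-:6].C1[CH:8]=[CH:5]1>>C[C:4]1=[N:7][CH2:6][C@@H:5]2C[C@H:8]12`, which bonds have to be made and which have to be broken?

As drawn, from left to right, this step is a 1,3-dipolar cycloaddition of a nitrile ylide to an alkene.

C4-C8 and C6-C5 have to be made: two bonds form, and none breaks as drawn. C8-C5 drops to a single bond. Each new bond joins a carbon of one molecule to a carbon of the other.

What does the left-hand molecule bring to C4 and C6? It is the nitrile ylide, a chain of three reacting atoms with N7 in the middle. C4 bears a methyl group and no hydrogen, and a triple bond joins it to N7, which carries the formal positive charge. C6 is a methylene end and carries the formal negative charge.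

What does the alkene bring to C5 and C8? It is a ring of three carbons. C5 and C8 are joined by the double bond, each bears one hydrogen, and an unlabelled methylene group links them to complete the ring. Neither alkene carbon has a substituent, and the two are equivalent as drawn.

Which end meets which carbon? C4, the end with the methyl group, meets C8. C6, the methylene end, meets C5.

What is new in the product? A five-membered ring of C4, N7, C6, C5 and C8 now shares the C8-C5 edge with the ring of three carbons. It holds a carbon-nitrogen double bond at C4, and the formal charges are gone.

The geometries come from B3LYP-D3(BJ)/def2-SVP; the barriers, electronic energies in the gas phase, count from the complex of the two partners. Counted from the separated molecules this step's barrier at B3LYP-D3(BJ)/def2-SVP is negative, -1.0 kcal/mol: the two first bind to a complex 4.0 kcal/mol below them, and the saddle point still lies below where they started; so the barriers here count from that complex. One caution: in a basis of this size each partner borrows the other's basis functions once the two are close, which lowers the complex and the transition state by a few kcal/mol against the separated molecules (basis-set superposition).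

The barrier of this step: 3.0 kcal/mol at B3LYP-D3(BJ)/def2-SVP; 3.6 kcal/mol at B3LYP-D3(BJ)/def2-TZVP; the move, +0.6 kcal/mol. That move has a median of +0.3 kcal/mol in its class (193 steps computed alike) and runs from -0.3 kcal/mol to +0.7 kcal/mol in eight of ten: this step lies inside that span. The class's median move, +0.3 kcal/mol, is small: what counts on a next step of this class computed alike is the allowance: the barrier at B3LYP-D3(BJ)/def2-SVP with the median added came within 0.6 kcal/mol of the barrier at B3LYP-D3(BJ)/def2-TZVP in eight of ten or more of these steps. For this step the sum is 3.3 kcal/mol and the barrier at B3LYP-D3(BJ)/def2-TZVP 3.6 kcal/mol: 0.3 kcal/mol apart, within the allowance; without the median added the miss is 0.6 kcal/mol; this step is one of the 193 steps counted.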